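`c1c(NS(=O)(=O)c2ccc(/N=N/c3[c:8]c(c(c(C)c3)O)OC[CH:2]=[CH2:1])cc2)nccc1`

How high is the barrier for C8 to bond to C1 of its own allyl group? I write the step down. `c1c(NS(=O)(=O)c2ccc(/N=N/c3[c:8]c(c(c(C)c3)O)OC[CH:2]=[CH2:1])cc2)nccc1>>c1(ccc(cc1)S(=O)(Nc1ncccc1)=O)/N=N/c1cc(C)c(c2OC[CH:2][CH2:1][c:8]21)O` The reaction is a six-membered ring closure by an aryl radical on an allyl group.

I read the left side. C8 is a ring carbon with no hydrogen as drawn. Its neighbours on the ring carry the azo group and the oxygen of the allyl group. Beside the oxygen-bearing carbon stands the carbon with the hydroxyl group, and the methyl group sits on the next ring carbon. Beyond the azo group lies a second ring with the sulfonamide, which bears a pyridine ring. No bond changes there as drawn.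

Now the bonds. One bond forms: C1-C8. C1-C2 drops to a single bond. On the right side, C2 is the radical carbon, bonded to C1 and to the methylene group beside the oxygen.

Two questions now. How long is C1-C8 at the saddle point? What length does C1-C2 have there?

The computed structure shows C1-C8 at 2.34 Å at the saddle point and C1-C2 at 1.34 Å at the saddle. I place the other pictures beside these. The open allyl group gives C1-C2 at 1.32 Å at the reactant end of the path. The closed ring gives C1-C8 of length 1.51 Å at the path's end and C1-C2 at 1.48 Å at the path's end.

Now I turn to the energy. Throughout, barriers start from the starting minimum, as gas-phase free energy (low modes treated after Grimme, 1 atm and 298 K). The structures and energies are those of a neural network potential named OrbMol v2.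

I come back to my question. This closure has a barrier that comes to 6.8 kcal/mol. And where does the step finish? The calculation gives a reaction energy that comes to -39.5 kcal/mol between the path's two minima. One starting conformer lies behind the barrier. The potential approximates ωB97M-V/def2-TZVPD.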